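The ring of five reacting atoms at the saddle point of `C/[N:2]=[N+:4](\C)[N-:7]C(=O)C(F)(F)F.C1CC1[CH:9]=[CH2:8]>>C[N:2]1[N:4](C)[N:7](C(=O)C(F)(F)F)[C@H:9](C2CC2)[CH2:8]1` runs N2, N4, N7, C9, C8 and back to N2, and its shape is endo, with the cyclopropyl group as the reference group. As drawn, from left to right, this step is a 1,3-dipolar cycloaddition of an azimine to an alkene. The azimine `C/[N:2]=[N+:4](\C)[N-:7]C(=O)C(F)(F)F` is an open chain of three nitrogen atoms. N2 carries a methyl group and is joined by a double bond to N4. N4 carries the formal positive charge and another methyl group, and a single bond joins it to N7. N7 carries the formal negative charge and an acyl group, a carbonyl carbon bearing a trifluoromethyl group. The alkene `C1CC1[CH:9]=[CH2:8]` has two unlike ends: C8 is a terminal methylene carbon, and C9 carries one hydrogen atom and the cyclopropyl group, attached through one of its ring carbons. Two bonds form in this step: N2-C8 joins the end of the chain that bears the methyl group to the methylene end of the alkene, and N7-C9 joins the acyl-bearing end to the carbon with the cyclopropyl group. N2-N4 drops to a single bond, and C8-C9 drops to a single bond. The product `C[N:2]1[N:4](C)[N:7](C(=O)C(F)(F)F)[C@H:9](C2CC2)[CH2:8]1` is a saturated five-membered ring of three nitrogen atoms and two carbon atoms, with the formal charges gone from N4 and N7, and with C9 now a stereocentre bearing N7, C8, hydrogen and the cyclopropyl group. B3LYP-D3(BJ)/def2-SVP for energies, geometries and harmonic frequencies alike, ideal gases at 298.15 K and 1 atm each; in this class two molecules meet at the saddle point, and barriers count from the separated molecules. A free energy of activation holds more than the electronic barrier: the changes in zero-point energy and thermal enthalpy, and the entropy change times minus the temperature. The electronic barrier of this step, 4.0 kcal/mol, becomes 19.2 kcal/mol in free energy: the correction amounts to +15.2 kcal/mol. Taken alone the entropy term amounts to +14.4 kcal/mol; joining two freely moving molecules into one unit at the saddle point trades translation and rotation for vibration. Among 198 steps of this class the correction runs from +14.1 kcal/mol to +16.4 kcal/mol in four cases of five, with +15.4 kcal/mol as its median; the step told here lies inside that range. On a further step of the class add 15.4 kcal/mol to the electronic barrier and keep a margin of 1.3 kcal/mol: that held in at least four of five counted steps. On this step the rule predicts 19.4 kcal/mol, the calculation finds 19.2 kcal/mol, 0.2 kcal/mol away, inside the margin. On the same geometries the more reliable ωB97M-V/def2-TZVP gives this step an electronic barrier of 11.1 kcal/mol.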